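I start with what the forecaster had in hand. It saw the two drawn molecules, the drawn product, the list of bonds that change, and the shape words exo and s-cis, the latter for how the aldehyde group is turned against the reacting double bond beside it. It saw no energy, no length, no bond order. I want to keep that line sharp.

Here is the reaction as drawn: `Cl[C:9]([CH:1]=[CH2:3])=[CH2:5].O=C[C:7](Cl)=[CH2:4]>>O=C[C@@:7]1(Cl)[CH2:5][C:9](Cl)=[CH:1][CH2:3][CH2:4]1`. I name the two molecules now: partner A is `[CH2:3]=[CH:1][C:9](=[CH2:5])Cl`, which bears C1, C3, C5 and C9, and partner B is `[CH2:4]=[C:7](Cl)C=O`, which bears C4 and C7. I read the drawing. C3 and C5 are the two methylene ends of the four-carbon chain. C9 carries a chlorine. C4 is a methylene end. C7 carries a chlorine and the aldehyde group. Two bonds form, C3-C4 and C5-C7. A six-membered ring is drawn in the product. C1-C9 rises to a double bond. C3-C1 drops to a single bond, and the same is drawn for C9-C5 and C4-C7. That much is on the page for anyone.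

Now the reasoning of the forecaster, step by step. The forecaster reasoned that the aldehyde group and the chlorine on C7 leave the double bond of that molecule short of electrons. It expected the four-carbon chain to donate into that double bond. The forecaster thought that the chlorine on C9 would change this only slightly. It expected dispersion between the two molecules to help as well. Against that, the forecaster judged the pairing of C5 with C7 to be other than the electronically best one, and it expected some extra cost from that. Its barrier guess should be read as the balance of these points, a middling value.

Next, the two new bonds. The forecaster pictured C4 as the open and most electrophilic carbon of its molecule. It therefore expected C3-C4 to be the shorter contact at the saddle point. The forecaster reasoned that C7 bears two groups and is about to become quaternary. It expected C5-C7 to trail and to be considerably longer.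

Then the position of the saddle point. The forecaster argued that both new contacts would still be much longer than in the product. It thought the reactant double bonds would be only slightly stretched. From this it concluded that the transition state should lie early.

That is the forecast. I move to the calculation and I take geometry before energy.

How long is the contact between the two methylene ends? The optimised saddle point has C3-C4 at 2.02 Å at the transition state. On that distance, the forecast of 2.15 Å for C3-C4 is 0.13 Å longer than the calculated value and counts as a hit.

And the contact to the carbon with two groups? The same structure has C5-C7 at 2.62 Å. The forecast of 2.60 Å for C5-C7 is 0.02 Å shorter than the calculated value and counts as a hit. For scale I note where both end up: the ring closes with C3-C4 at 1.53 Å at the product end of the path and C5-C7 at 1.53 Å.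

Lengths are one measure. I also want bond orders, and I fix the terms once: by bond order is meant the Wiberg bond order in the IAO basis, by charge the IAO charge, at B3LYP-D3(BJ)/def2-SVP. For the two new bonds, C3-C4 has covered 48% of the way to its product bond order at the transition state, and C5-C7 has covered 20% of the way to its product bond order. I check the old double bonds too. The saddle point shows a bond order of 1.43 for C3-C1, a bond order of 1.56 for C9-C5 and a bond order of 1.41 for C4-C7. The bond in the middle of the chain stands at a bond order of 1.32 for C1-C9. One figure gathers the new bonds: on average the two forming bonds stand at 34% of their change in bond order. Where along the path does that place the saddle point? As to its position, the blind forecast that the transition state would be early holds: the transition state is early.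

Does charge move between the two molecules? By the computed charges, partner A has given up 0.11 e of charge at the transition state.

Only the height is left. I need a convention before any energy: what follows is electronic energy at B3LYP-D3(BJ)/def2-TZVP on geometries from B3LYP-D3(BJ)/def2-SVP in the gas phase wherever nothing else is named, with each barrier counted from the separated molecules. I look at the end of the path, where the ring product gives a reaction energy in electronic energy between the separate, relaxed molecules of the two sides at B3LYP-D3(BJ)/def2-TZVP//B3LYP-D3(BJ)/def2-SVP in the gas phase that comes to -41.2 kcal/mol. Then the climb itself. The saddle point stands at a barrier of 13.1 kcal/mol in electronic energy above the separated molecules at B3LYP-D3(BJ)/def2-TZVP//B3LYP-D3(BJ)/def2-SVP in the gas phase. Concerning the height, the blind forecast of 16.5 kcal/mol for the barrier in electronic energy above the separated molecules at B3LYP-D3(BJ)/def2-TZVP//B3LYP-D3(BJ)/def2-SVP in the gas phase lies 3.4 kcal/mol over the calculated value. With the geometries unchanged, a better level, ωB97M-V/def2-TZVP, gives this step a barrier of 17.3 kcal/mol and a reaction energy of -49.4 kcal/mol.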